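`[H]/N=[C:6](/[NH:8][CH3:2])[N:3](C)O`

Take the bonds that have to be made and broken, C2-N3, C2-N8 and N3-C6, and read them off the reaction as drawn: `[H]/N=[C:6](/[NH:8][CH3:2])[N:3](C)O>>C[N:3](O)[CH3:2].N=[C:6]=[NH:8]`. A class here gathers steps in which the same bonds change; in this step a carbon-nitrogen bond forms, two carbon-nitrogen bonds break and a carbon-nitrogen single bond becomes a double bond; its fellow members are steps that start from one molecule, from a public data set, recomputed here. For the class it counts which bonds change and which of them share an atom, nothing else in the molecule; no member has more than 10 non-hydrogen atoms.

What do you have in the reactant, `[H]/N=[C:6](/[NH:8][CH3:2])[N:3](C)O`? You have one carbon, C6, bonded to three nitrogens. The first of these is unlabelled, joined to C6 by a double bond and carrying a hydrogen. The second is N8, joined to C6 by a single bond and carrying a hydrogen and the methyl carbon C2. The third is N3, which carries a methyl group and a hydroxyl group. Which atoms take part? You need four: C2, N3, C6 and N8, and at the saddle point these reacting atoms form a ring of four atoms. What becomes of the methyl carbon? C2-N8 breaks and C2-N3 forms. What parts the one molecule into two? N3-C6 breaks, and N8-C6 rises to a double bond. You end with `C[N:3]([CH3:2])O`, where N3 bears two methyl groups and a hydroxyl group, and with `N=[C:6]=[NH:8]`, where C6 bears two double bonds and N8 bears a single hydrogen.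

Geometries from B3LYP-D3(BJ)/def2-SVP; on them electronic energies in the gas phase, barriers from the minimum at the reactant end of the path. The barrier of this step: 82.8 kcal/mol at B3LYP-D3(BJ)/def2-SVP; 85.6 kcal/mol at ωB97M-V/def2-TZVP; the move, +2.8 kcal/mol. The class's own record, 162 steps computed alike: a median move of +0.1 kcal/mol, eight of ten from -2.4 kcal/mol to +4.5 kcal/mol: this step lies inside that span. In the median the class hardly moves, by +0.1 kcal/mol: what matters is the allowance; take the barrier at B3LYP-D3(BJ)/def2-SVP of a next step computed alike and add the median of its class; the barrier at ωB97M-V/def2-TZVP should lie within 4.4 kcal/mol of that: eight of ten or more of the counted steps lay inside. If nothing is added, this step's barrier at B3LYP-D3(BJ)/def2-SVP is 2.8 kcal/mol off the one at ωB97M-V/def2-TZVP; the sum with the median, 82.9 kcal/mol, is 2.7 kcal/mol off, within the allowance. The 162 steps counted include this step.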